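`C[Si:6](C)(C)[C@H:4]1[CH:8]=[CH:2][CH:1]=[C:7]1c1ccco1>>C[Si:6](C)(C)[C@@H:8]1[CH:4]=[C:7](c2ccco2)[CH:1]=[CH:2]1`

`CC(=O)[C:7]1=[CH:1][CH:2]=[CH:8][C@H:4]1[Si:6](C)(C)C>>CC(=O)[C:7]1=[CH:4][C@H:8]([Si:6](C)(C)C)[CH:2]=[CH:1]1`

The two reactions shown share their class: either one, taken from left to right as drawn, is a [1,5]-sigmatropic shift of a silyl group around a cyclopentadiene ring.

The one change between the two structures is the group on C7: a 2-furyl ring in the 2-furyl member, an acetyl group in the acetyl member. On the left-hand side of each reaction stands a cyclopentadiene ring with the trimethylsilyl group, through Si6, on C4, and a hydrogen on the same carbon. On the right-hand side stands a cyclopentadiene ring with that silyl group and a hydrogen on C8. Both members have the same bond changes. The Si6-C8 bond forms and the Si6-C4 bond breaks. C4-C7 rises to a double bond, and C2-C1 rises to a double bond. C8-C2 drops to a single bond, and C1-C7 drops to a single bond. The changed group stands on C7 on both sides, so it is on an atom whose ring bonds change. On both sides C7 is next to C4, the carbon that loses silicon, and two bonds from C8, the carbon that gains it.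

Only the kind of energy changes; level and medium stay B3LYP-D3(BJ)/def2-SVP and the gas phase; a reaction energy is, for both members, the difference between the reactant and the product, each at its lowest located minimum, left-hand side subtracted from right-hand side; structures are not part of the comparison: reactants and products are those of B3LYP-D3(BJ)/def2-SVP, and so are the harmonic frequencies; a difference of 1.0 kcal/mol or less is too close to call; above that, the lower reaction energy is the more negative or less positive one; each free energy is that of ideal gases at 1 atm and 298.15 K.

The 2-furyl member's reaction energy in electronic energy amounts to 1.9 kcal/mol, the acetyl member's to 4.0 kcal/mol, so that the 2-furyl member lies 2.1 kcal/mol lower.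

For the reaction energy in free energy the calculation returns 1.2 kcal/mol for the 2-furyl member and 3.2 kcal/mol for the acetyl member; the difference comes to 2.0 kcal/mol, and the lower value belongs to the 2-furyl member.

The difference, the acetyl member's reaction energy less the 2-furyl member's, is itself a reaction energy: that of a formal exchange, the acetyl member's reaction run forwards and the 2-furyl member's run backwards.

From electronic energy to free energy, -0.7 kcal/mol is the shift of the 2-furyl member's reaction energy and -0.8 kcal/mol that of the acetyl member's: the difference goes from +2.1 kcal/mol to +2.0 kcal/mol, a change of 0.1 kcal/mol.

For 127 pairs from 106 reactions of the class, the median sizes are 0.3 kcal/mol for the shift of a reaction energy and 0.4 kcal/mol for the change of a difference; in eight pairs out of ten the change stays at 0.7 kcal/mol or less; a lower member can be named in electronic energy in 108 pairs: in free energy the same member is lower in 98, the other in none, and the call is too close in 10; that count includes this pair.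

For a pair of the class that was not counted, take the difference in free energy to be its value in electronic energy: within 0.7 kcal/mol of that value eight times out of ten; in 98 of the 108 ranked pairs the lower member stays the same; single reaction energies are shifted no more than differences in this class: 0.3 kcal/mol against 0.4 kcal/mol in the median; the 0.7 kcal/mol reflects how the differences scatter, not how accurate the harmonic treatment is.

Carried over unchanged, this pair's difference would be off by 0.1 kcal/mol, within the 0.7 kcal/mol allowed; and the 2-furyl member keeps the lower reaction energy from electronic energy to free energy.

How often such an estimate holds was counted on some computed cases of the class; for further cases it may hold less often.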